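As drawn in `C[Si](C)(C)C[C-:2]([CH:9]=[CH2:1])[N+:8]#[C:5]C>>C[Si](C)(C)C[C:2]1=[CH:9][CH2:1][C:5](C)=[N:8]1`, the carbanion carbon C2 bears a trimethylsilylmethyl group and a vinyl group made up of C9 and its terminal methylene carbon C1, and it is also joined to the positively charged nitrogen N8. C9 carries one hydrogen and C1 carries two, and neither bears a substituent. N8 is triple-bonded to C5, and C5 carries a methyl group. The reactant is an open chain with formal charges of opposite sign on neighbouring atoms, the negative one on C2 and the positive one on N8. The one bond drawn as new is C5-C1, which joins the terminal vinyl carbon to the methyl-bearing carbon of the triple bond. In the same step, C9-C1 drops to a single bond, C2-C9 rises to a double bond, the triple bond at C5 becomes a double bond to N8, and both formal charges disappear. The product is a neutral ring of five atoms, one of them nitrogen.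
A card (a summary in numbers, counted over reactions of one class) of this reaction's class rests on 42 reactions that we have computed ourselves; each is, as drawn, a 1,5-electrocyclisation of a C-vinyl nitrile ylide; all of them start from a C-vinyl nitrile ylide with methyl on the nitrile carbon and a second group on the carbanion carbon. A barrier counts from the minimum at the reactant end of the path; all energies are electronic, at ωB97M-V/def2-TZVP//B3LYP-D3(BJ)/def2-SVP in the gas phase. On the card the middle eight tenths of the barriers run from 7.8 kcal/mol to 9.3 kcal/mol, around a median of 8.9 kcal/mol. As an estimate for a member left out, the median of the others has a mean absolute error of 0.4 kcal/mol; for 98% of the members it lies within two kcal/mol. The card's estimate for this reaction, made without it, comes to 8.9 kcal/mol. This reaction's barrier from the calculation itself is 8.9 kcal/mol. That lies inside the span of the card's middle eight tenths. Estimate and calculation agree to the tenth, where the card's mean error is 0.4 kcal/mol. At the saddle point, C5-C1 measures 2.41 Å to 2.47 Å in eight of ten of the card's reactions, 2.43 Å by the card's estimate and 2.45 Å in the calculation.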